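The forecaster saw the structures, the bonds that change, the level and the medium. It saw no number of the calculation. So I start where it started, with the drawing: `C[C:1](C(N)=O)=[O:3].C[CH2:5][CH2:9][NH2:6]>>[NH:6]=[CH2:9].C[C:1](C(N)=O)([OH:3])[CH2:5]C`. Partner A is `C[CH2:5][CH2:9][NH2:6]`, which bears C5, N6, H6 and C9, and partner B is `C[C:1](=[O:3])C(N)=O`, which bears C1 and O3.

I read the atoms off. In partner A, C5 carries a methyl group and is bonded to C9. C9 is bonded to N6, and H6 stands on N6. In partner B, C1 carries a methyl group and the amide carbon, and it has a double bond to O3. Two bonds form: C5-C1 and H6-O3. Two bonds break: C9-C5 and N6-H6. C9-N6 rises to a double bond. C1-O3 drops to a single bond. The reacting atoms form a ring of six atoms at the transition state: C1, O3, H6, N6, C9 and C5.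

Now I follow the forecast. The forecaster reasoned that the amide carbonyl would make C1 more electrophilic. It reasoned that this would lower the barrier somewhat. The forecaster argued that cutting an unactivated carbon-carbon single bond in a neutral, closed-shell process would be very costly. The forecaster judged C5 a poor nucleophile with no stabilizing group. C5 would have to pass through a geometry where it was partly bonded to both C9 and C1. The hydrogen transfer from N6 to O3 was thought to be the easy part. The forecaster expected that hydrogen to be largely transferred at the transition state. The forecaster guessed a value for the barrier and one length each for C9-C5 and H6-O3. It guessed that the transition state would be central.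

Now the calculation. The optimised saddle point has a single imaginary frequency of 628i cm-1. What moves in that mode? Of the stretching of the four forming and breaking bonds in the imaginary mode, H6-O3 makes up 61%. For the other end of the hydrogen's path, of the stretching of the four forming and breaking bonds in the imaginary mode, N6-H6 makes up 15%.

How far has the carbon-carbon bond stretched? I take C9-C5 at both points: C9-C5 measuring 1.53 Å at the reactant end of the path, and C9-C5 measuring 2.38 Å at the transition state. The forecast of 2.15 Å for C9-C5 was 0.23 Å too short.

Next the hydrogen. On the nitrogen side I read N6-H6 measuring 1.02 Å at the reactant end of the path, and N6-H6 measuring 1.10 Å at the transition state. On the oxygen side I read H6-O3 measuring 0.98 Å at the product end of the path, and H6-O3 measuring 1.45 Å at the transition state. The forecast of 1.25 Å for H6-O3 was 0.20 Å too short.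

The new carbon-carbon contact remains. The saddle point has C5-C1 measuring 2.19 Å, and the path ends with C5-C1 measuring 1.54 Å at the product end of the path.

Which way does charge go? Bond orders are Wiberg bond orders in the IAO basis and charges are IAO charges, at B3LYP-D3(BJ)/def2-SVP. Partner A has given up 0.35 e of charge at the transition state, and partner B has taken up 0.35 e of charge at the transition state. The oxygen end carries a charge of -0.39 e on O3 at the reactant end of the path, and a charge of -0.56 e on O3 at the transition state. The nitrogen end carries a charge of -0.55 e on N6 at the reactant end of the path, and a charge of -0.36 e on N6 at the transition state.

How far has each bond come? For the two bonds that form, the bond order of C5-C1 at the transition state, 0.47, is larger than that of H6-O3, 0.23. For the two that break, the bond order of C9-C5 at the transition state, 0.27, is smaller than that of N6-H6, 0.66. The two bonds that change order show a C9-N6 bond order of 1.60 at the transition state and a C1-O3 bond order of 1.37. C9-C5 has made 73% of its change in bond order, and C5-C1 has made 48% of its change in bond order. N6-H6 has made 32% of its change in bond order, and H6-O3 has made 30% of its change in bond order. The hydrogen is less far transferred at the transition state than the forecaster expected. On average the four forming and breaking bonds stand at 46% of their change in bond order, with a synchronicity of 0.78 at the transition state. The blind forecast that the transition state would be central holds: the saddle point is central. Along the path the bonds change in one stage. Along the path C9-C5 changes before H6-O3.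

That leaves the energy. Energies are given in electronic energy at ωB97M-V/def2-TZVP//B3LYP-D3(BJ)/def2-SVP in the gas phase, unless something else is named, and a barrier is counted from the complex of the two partners. The two ends of the path stand apart by a 5.8 kcal/mol reaction energy in electronic energy between the minima at the two ends of the path at ωB97M-V/def2-TZVP//B3LYP-D3(BJ)/def2-SVP in the gas phase. How high is the climb? On the geometries optimised at B3LYP-D3(BJ)/def2-SVP, the saddle point's and those of the minima on both sides, the barrier in electronic energy above the complex of the two partners in the gas phase comes to 72.1 kcal/mol at B3LYP-D3(BJ)/def2-SVP, 77.7 kcal/mol at M06-2X/def2-TZVP and 79.3 kcal/mol at ωB97M-V/def2-TZVP. The blind forecast of 51.0 kcal/mol for the barrier in electronic energy above the complex of the two partners at ωB97M-V/def2-TZVP//B3LYP-D3(BJ)/def2-SVP in the gas phase was 28.3 kcal/mol too low.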